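`C/[N:3]=[N+:7](\C)[N-:8]C(=O)C(F)(F)F.C/[CH:2]=[CH:6]/[N+](=O)[O-]>>C[N:3]1[N:7](C)[N:8](C(=O)C(F)(F)F)[C@@H:2](C)[C@@H:6]1[N+](=O)[O-]`

`CC(=O)[N-:8]/[N+:7](C)=[N:3]/C.C/[CH:2]=[CH:6]/[N+](=O)[O-]>>CC(=O)[N:8]1[N:7](C)[N:3](C)[C@@H:6]([N+](=O)[O-])[C@@H:2]1C`

The two reactions shown share their class: either one, taken from left to right as drawn, is a 1,3-dipolar cycloaddition of an azimine to an alkene.

The trifluoroacetyl member and the acetyl member share their alkene and the core of their azimine. On the left-hand side of each reaction stand two separate molecules. One is the alkene, with a methyl group on C2 and a nitro group on C6. The other is the azimine, an open chain of three nitrogens: N3 carries a methyl group and is double-bonded to N7, N7 carries a methyl group and a positive charge, and N8 carries a negative charge and the acyl group. On the right-hand side of each reaction stands one molecule, a five-membered ring made of N3, N7, N8, C2 and C6. The formal charges on N7 and N8 are gone there. Two bonds form, the same two in both reactions: N3-C6 and N8-C2. The double bond C6-C2 drops to a single bond, and the double bond N3-N7 drops to a single bond. The one group that is changed sits on N8: it is a trifluoroacetyl group in the trifluoroacetyl member and an acetyl group in the acetyl member. N8 is one of the atoms whose bonds change. The carbonyl carbon of that group therefore stands directly on a reacting atom, on both sides of the reaction. The three fluorines of the one group and the three hydrogens of the other stand further off, on the carbon next to the carbonyl carbon.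

Lower means more negative or less positive, and a lower member is named only where the two differ by more than 1.0 kcal/mol; the four reaction energies are computed at B3LYP-D3(BJ)/def2-SVP for the gas phase; a reaction energy is, for both members, the difference between the separate, relaxed molecules of the two sides, left-hand side subtracted from right-hand side; the same structures, optimised at B3LYP-D3(BJ)/def2-SVP, are used for both kinds of energy, and the harmonic frequencies come from that level; zero-point correction means adding, for each molecule, the energy that its harmonic vibrations keep at absolute zero.

The trifluoroacetyl member has a reaction energy of -45.6 kcal/mol in electronic energy, the acetyl member one of -47.9 kcal/mol; the difference comes to 2.3 kcal/mol, and the lower value belongs to the acetyl member.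

The trifluoroacetyl member's reaction energy in the zero-point-corrected energy amounts to -41.0 kcal/mol, the acetyl member's to -43.5 kcal/mol; the acetyl member's reaction energy is the lower of the two, by 2.5 kcal/mol.

The difference, the acetyl member's reaction energy less the trifluoroacetyl member's, is itself a reaction energy: that of a formal exchange, the acetyl member's reaction run forwards and the trifluoroacetyl member's run backwards.

The trifluoroacetyl member's reaction energy shifts by +4.6 kcal/mol between electronic energy and the zero-point-corrected energy; the acetyl member's shifts by +4.4 kcal/mol; the difference reads -2.3 kcal/mol in electronic energy and -2.5 kcal/mol in the zero-point-corrected energy and so changes by 0.2 kcal/mol.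

For this class the count runs over 289 pairs, which draw on 214 reactions: the median sizes are 4.7 kcal/mol for the shift of a reaction energy and 0.2 kcal/mol for the change of a difference; in eight pairs out of ten the change stays at 0.5 kcal/mol or less; for the 224 pairs that can be ranked in electronic energy, the ranking in the zero-point-corrected energy is the same in 217, reversed in none and too close to call in 7; that count includes this pair.

For a pair of the class that was not counted, carry the difference in electronic energy over unchanged; eight times out of ten the difference in the zero-point-corrected energy lies within 0.5 kcal/mol of that; of the 224 ranked pairs the ranking survives in 217; single reaction energies are shifted at least twice as much, 4.7 kcal/mol against 0.2 kcal/mol in the median; the accuracy of the harmonic treatment is not what these counts test.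

This pair's own difference changes by 0.2 kcal/mol between the two settings, within the rule's 0.5 kcal/mol; the acetyl member stays the lower member, in electronic energy and in the zero-point-corrected energy.

How often such an estimate holds was counted on some computed cases of the class; for further cases it may hold less often.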